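The question is how high the barrier of this step is at each level of theory applied to one set of optimised structures, and what shift separates each level from the level of those structures.

In `N#CC[N:9]=[N+:5]=[N-:3].C[C:2]#[C:1]C1CCCC1>>C[c:2]1[n:3][n:5][n:9](CC#N)[c:1]1C1CCCC1`, N9 carries a methylene group that bears the cyano group, N3 is the terminal nitrogen with no substituent, and N5 stands between them. On the alkyne, C1 bears the cyclopentyl ring and C2 bears a methyl group. Two bonds must form, N9-C1 and N3-C2. The product `Cc1nnn(CC#N)c1C1CCCC1` contains a five-membered ring that holds three neighbouring nitrogens and two carbons, and the methyl, cyclopentyl and cyanomethyl groups all stay on it.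

The step drawn here, read from left to right, is a 1,3-dipolar cycloaddition of an azide to an alkyne.

The saddle point and the minima on both sides were optimised at B3LYP-D3(BJ)/def2-SVP in the gas phase, and every other level here is a single point on those geometries. How high is the barrier at the level of the geometries, what is the reaction energy there, and what happens to each at the other levels?

Energies are given in electronic energy at B3LYP-D3(BJ)/def2-SVP in the gas phase and a barrier is counted from the separated molecules, unless something else is named. At the level of the geometries, the calculation finds a 13.0 kcal/mol barrier in electronic energy above the separated molecules at B3LYP-D3(BJ)/def2-SVP in the gas phase. The step as a whole comes out with a -73.7 kcal/mol reaction energy in electronic energy between the separate, relaxed molecules of the two sides at B3LYP-D3(BJ)/def2-SVP in the gas phase.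

The first comparison changes one thing in the level of the geometries. The saddle point now carries a 20.3 kcal/mol barrier in electronic energy above the separated molecules at B3LYP/def2-SVP//B3LYP-D3(BJ)/def2-SVP in the gas phase. The whole step has a -64.0 kcal/mol reaction energy in electronic energy between the separate, relaxed molecules of the two sides at B3LYP/def2-SVP//B3LYP-D3(BJ)/def2-SVP in the gas phase. For this pair of levels, at B3LYP-D3(BJ)/def2-SVP, in electronic energy, the D3(BJ) dispersion term lowers the barrier, counted from the separated molecules, by 7.3 kcal/mol.

The next level takes another basis set. Its single points give an 11.5 kcal/mol barrier in electronic energy above the separated molecules at B3LYP-D3(BJ)/6-31G(d)//B3LYP-D3(BJ)/def2-SVP in the gas phase. For the whole step there is a -74.9 kcal/mol reaction energy in electronic energy between the separate, relaxed molecules of the two sides at B3LYP-D3(BJ)/6-31G(d)//B3LYP-D3(BJ)/def2-SVP in the gas phase. Set beside the starting level, from B3LYP-D3(BJ)/def2-SVP to B3LYP-D3(BJ)/6-31G(d)//B3LYP-D3(BJ)/def2-SVP the barrier, counted from the separated molecules, falls by 1.5 kcal/mol; both barriers are in electronic energy in the gas phase.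

Then the basis set returns to that of the geometries and another functional takes over. The saddle point has a 13.4 kcal/mol barrier in electronic energy above the separated molecules at PBE0-D3(BJ)/def2-SVP//B3LYP-D3(BJ)/def2-SVP in the gas phase. The whole step has a -82.5 kcal/mol reaction energy in electronic energy between the separate, relaxed molecules of the two sides at PBE0-D3(BJ)/def2-SVP//B3LYP-D3(BJ)/def2-SVP in the gas phase. As for the shift, from B3LYP-D3(BJ)/def2-SVP to PBE0-D3(BJ)/def2-SVP//B3LYP-D3(BJ)/def2-SVP the barrier, counted from the separated molecules, moves by 0.4 kcal/mol: the two values count as about the same; both barriers are in electronic energy in the gas phase.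

Two levels remain, and each changes both functional and basis set. The first of them has a 19.3 kcal/mol barrier in electronic energy above the separated molecules at M06-2X/6-311+G(d,p)//B3LYP-D3(BJ)/def2-SVP in the gas phase. Its figure for the whole step is a -73.1 kcal/mol reaction energy in electronic energy between the separate, relaxed molecules of the two sides at M06-2X/6-311+G(d,p)//B3LYP-D3(BJ)/def2-SVP in the gas phase. Here, from B3LYP-D3(BJ)/def2-SVP to M06-2X/6-311+G(d,p)//B3LYP-D3(BJ)/def2-SVP the barrier, counted from the separated molecules, rises by 6.3 kcal/mol; both barriers are in electronic energy in the gas phase.

The second has a 19.1 kcal/mol barrier in electronic energy above the separated molecules at ωB97M-V/def2-TZVP//B3LYP-D3(BJ)/def2-SVP in the gas phase. For the whole step it has a -73.5 kcal/mol reaction energy in electronic energy between the separate, relaxed molecules of the two sides at ωB97M-V/def2-TZVP//B3LYP-D3(BJ)/def2-SVP in the gas phase. Finally, from B3LYP-D3(BJ)/def2-SVP to ωB97M-V/def2-TZVP//B3LYP-D3(BJ)/def2-SVP the barrier, counted from the separated molecules, rises by 6.1 kcal/mol; both barriers are in electronic energy in the gas phase.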